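The forecaster had the two drawn molecules, the product, and the list of bonds that change. It had no geometry, no energy and no bond order from any calculation. To name the players, partner A is `[CH2:7]=[CH:2][CH:5]=[O:6]`, which bears C2, C5, O6 and C7, and partner B is `[CH:9]1=[CH:8]CC1`, which bears C8 and C9. The whole change, with labels on the reacting atoms, is `[CH2:7]=[CH:2][CH:5]=[O:6].C1C[CH:9]=[CH:8]1>>C1C[C@@H:9]2[O:6][CH:5]=[CH:2][CH2:7][C@H:8]12`.

Reading the drawings is simple enough. C7-C8 forms and O6-C9 forms, so a ring of six atoms closes onto the four-membered ring of partner B. Within partner A, C7-C2 drops to a single bond, C5-O6 drops to a single bond, and C2-C5 rises to a double bond. In partner B, C8-C9 drops to a single bond. The path studied is the exo one.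

From these structures the forecaster reasoned toward its guesses as follows. It thought that partner A would be short of electrons and that partner B would be an ordinary alkene with nothing on it to push electrons across. The forecaster concluded that the barrier should get no help from that side. It reasoned that joining two free molecules into one should cost entropy, so the barrier in free energy should come out well above the enthalpic one. The forecaster judged oxygen to be the poorer end for making a bond and the methylene carbon the better end. It therefore expected the carbon-carbon contact to be the tighter of the two and the carbon-oxygen contact to be noticeably longer. With moderate bond development in mind, the forecaster pictured a transition state that would sit midway along the path.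

Now to the optimised saddle point, starting with the geometry. On the carbon side it shows a C7-C8 distance of 2.06 Å at the transition state, against a C7-C8 distance of 1.54 Å at the product end of the path. The blind forecast of 2.15 Å for C7-C8 at the transition state was 0.09 Å too long, which counts as a hit. On the oxygen side the structure has an O6-C9 distance of 2.21 Å, and the finished bond shows an O6-C9 distance of 1.41 Å at the product end of the path. For this second contact, the blind forecast of 2.35 Å for O6-C9 at the transition state was 0.14 Å too long, which counts as a hit.

The lengths say where the atoms are; the bond orders say what has happened between them. A word on definitions: charges are IAO charges and bond orders are Wiberg bond orders in the IAO basis, at B3LYP-D3(BJ)/def2-SVP. In the calculation, C7-C8 has made 44% of its change in bond order at the transition state, while O6-C9 has made 27% of its change in bond order. As a single figure for both, the two forming bonds have made 36% of their change in bond order on average. On the place of the saddle point along the path, the blind forecast that the transition state would be central does not hold: this is an early transition state.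

What is left is the height of the climb. The convention comes in here: barriers are counted from the separated molecules; unless something else is named they are given in free energy (harmonic, 1 atm), in the gas phase, at ωB97X-D/def2-TZVP//B3LYP-D3(BJ)/def2-SVP. A breakdown of the electronic part is available: the 16.2 kcal/mol of electronic energy to distort partner A, the 9.7 kcal/mol of electronic energy to distort partner B and the electronic interaction energy of -11.2 kcal/mol between them add up to the barrier of 14.7 kcal/mol in electronic energy above the separated molecules at B3LYP-D3(BJ)/def2-SVP in the gas phase. Across the functionals tried, the barrier in free energy (harmonic, 1 atm) above the separated molecules in the gas phase, always with the saddle point and the minima on both sides as optimised at B3LYP-D3(BJ)/def2-SVP, comes to 29.2 kcal/mol at B3LYP-D3(BJ)/def2-SVP, 35.4 kcal/mol at M06-2X/def2-TZVP, 35.8 kcal/mol at ωB97M-V/def2-TZVP, 33.0 kcal/mol at ωB97X-D/def2-SVP and 36.7 kcal/mol at ωB97X-D/def2-TZVP. The product side comes out with a reaction energy of -16.7 kcal/mol in free energy (harmonic, 1 atm) between the separate, relaxed molecules of the two sides at ωB97X-D/def2-TZVP//B3LYP-D3(BJ)/def2-SVP in the gas phase. The climb itself comes out as a 36.7 kcal/mol barrier in free energy (harmonic, 1 atm) above the separated molecules at ωB97X-D/def2-TZVP//B3LYP-D3(BJ)/def2-SVP in the gas phase. The blind forecast of 31.0 kcal/mol for the barrier in free energy (harmonic, 1 atm) above the separated molecules at ωB97X-D/def2-TZVP//B3LYP-D3(BJ)/def2-SVP in the gas phase was 5.7 kcal/mol too low.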